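Reading the drawing first, `C[CH2:1]C.N[NH:3][CH:2]=O>>C[CH:1](C)[CH:2]=O.N[NH2:3]`: C1 bears two methyl groups and the hydrogen H1, C2 bears a carbonyl oxygen and a hydrogen, and C2 is bonded to N3, which bears an amino group and a hydrogen of its own. A carbon-carbon bond forms, a hydrogen-nitrogen bond forms, a carbon-hydrogen bond breaks and a carbon-nitrogen bond breaks: this pattern the step shares with the other members of its class, steps that start from two molecules, all from a public data set, all recomputed alike. For the class it counts which bonds change and which of them share an atom, nothing else in the molecules; no member has more than 10 non-hydrogen atoms. The first molecule is propane, `C[CH2:1]C`, with C1 as its middle carbon and no heteroatom on that carbon. The second is formylhydrazine, `N[NH:3][CH:2]=O`: a formyl group on one nitrogen of a nitrogen-nitrogen unit, with C2 as the formyl carbon and the one reacting atom that carries a double bond. C1-H1 breaks, which takes H1 off the propane carbon. N3-C2 breaks, which takes the formyl group off the nitrogen. C1-C2 forms between the propane carbon and the formyl carbon. H1-N3 forms on the nitrogen that has lost the formyl group. At the saddle point the reacting atoms form a ring of four atoms. New in the products: C1 bears the formyl group in place of H1, in isobutyraldehyde, `C[CH:1](C)[CH:2]=O`, and N3 bears the former H1 in place of the formyl group, in hydrazine, `NN`. On geometries from B3LYP-D3(BJ)/def2-SVP throughout: electronic energies in the gas phase, with barriers from the separated molecules. The barrier of this step: 78.2 kcal/mol at M06-2X/def2-TZVP; 78.8 kcal/mol at ωB97M-V/def2-TZVP; the move, +0.6 kcal/mol. Over 130 steps of the class, computed alike, that change has a median of 0.0 kcal/mol; its middle eight tenths run from -0.9 kcal/mol to +0.5 kcal/mol: this step lies over the upper end of that span. In the median the class hardly moves, by 0.0 kcal/mol: what matters is the allowance; take the barrier at M06-2X/def2-TZVP of a next step computed alike and add the median of its class; the barrier at ωB97M-V/def2-TZVP should lie within 0.9 kcal/mol of that: in the class itself that held for eight of ten or more of the steps. Taken as it is, this step's barrier at M06-2X/def2-TZVP misses the one at ωB97M-V/def2-TZVP by 0.6 kcal/mol; the sum with the median, 78.2 kcal/mol, is 0.6 kcal/mol off, within the allowance; the allowance is the longer of the span's two sides from the median, so a step beyond the end nearer the median can still lie within the allowance. This step is one of the 130 steps counted.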